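The bonds to be made and the double bonds to be given up can be read by their atom labels from the reaction as drawn: `Cl[C:6](=[CH2:1])[CH:9]=[O:3].C1C[CH:7]=[CH:4]1>>Cl[C:6]1=[CH:9][O:3][C@@H:7]2CC[C@@H:4]2[CH2:1]1`. As drawn, from left to right, this step is a hetero-Diels-Alder reaction of a heterodiene with an alkene. The heterodiene is `[CH2:1]=[C:6](Cl)[CH:9]=[O:3]`, an aldehyde of three carbons. Its four reacting atoms run in a chain: the methylene end C1, then C6, then C9, then the carbonyl oxygen O3. C1 carries two hydrogens and is doubly bonded to C6. C6 carries the chlorine atom and is singly bonded to C9. C9 carries the aldehyde hydrogen and is doubly bonded to O3, which has no other neighbour. The alkene is `[CH:7]1=[CH:4]CC1`, cyclobutene: a ring of four carbons with its double bond between C4 and C7. Each of C4 and C7 carries one hydrogen and one ring methylene group, and neither bears a substituent. Two bonds form: C1-C4 joins the methylene end of the heterodiene to one alkene carbon, and O3-C7 joins the oxygen to the other. In the same step C1-C6 drops to a single bond, C9-O3 drops to a single bond, C4-C7 drops to a single bond, and C6-C9 rises to a double bond. At the saddle point the reacting atoms form a ring of six atoms, and the transition state is endo. The product `Cl[C:6]1=[CH:9][O:3][C@@H:7]2CC[C@@H:4]2[CH2:1]1` has a new six-membered ring containing O3, fused to the four-membered ring through C4 and C7. In it the chlorine atom stands on C6, now an alkene carbon of the ring, C7 bears the ring oxygen, and C4 bears the methylene carbon C1. Geometries from B3LYP-D3(BJ)/def2-SVP; on them electronic energies in the gas phase, barriers from the separated molecules. 19.9 kcal/mol at B3LYP/def2-SVP, 11.9 kcal/mol at B3LYP-D3(BJ)/def2-SVP: this step's barrier moves by -8.0 kcal/mol between the two. Over 153 steps of the class, computed alike, that change has a median of -7.4 kcal/mol; its middle eight tenths run from -8.5 kcal/mol to -6.5 kcal/mol: this step lies inside that span. In eight of ten or more of these steps the class's median, added to the barrier at B3LYP/def2-SVP, gave the barrier at B3LYP-D3(BJ)/def2-SVP to within 1.1 kcal/mol: on a next step of the class computed alike allow for that much. For this step the sum is 12.5 kcal/mol and the barrier at B3LYP-D3(BJ)/def2-SVP 11.9 kcal/mol: 0.6 kcal/mol apart, within the allowance; without the median added the miss is 8.0 kcal/mol; this step is itself among the 153 steps counted.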